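Nothing here is taken on trust: the drawings come before any claim.

`O=[CH:8][O:11][CH2:1][CH2:14][CH3:15]>>[CH2:15]=[CH2:14].[O:11]=[CH2:1].O=[CH2:8]` is the first reaction, and `[H]/N=[C:13]1\[CH2:3][N:9]=[C:12](C)[CH2:2]1>>C[C-:12]=[N+:9]=[CH2:3].N=[C:13]=[CH2:2]` is the second reaction. When the fragmentation of propyl formate and the cleavage of the five-membered cyclic imine are carried from electronic energy to free energy, how close do their two barriers lie at either end, and whose is the higher at the finish?

Start with what the first reaction puts in. The reactant `O=[CH:8][O:11][CH2:1][CH2:14][CH3:15]` is propyl formate. Its formyl carbon C8 carries a carbonyl oxygen, one hydrogen and the ester oxygen O11. O11 is joined to the methylene C1, C1 to the methylene C14, and C14 to the terminal carbon C15, a methyl group with one of its three hydrogens here called H15. The chain is open, and the molecule as drawn holds no ring. What has to change can be checked bond by bond against the product side. C15-H15 breaks and C8-H15 forms, which moves that hydrogen from the methyl group to the formyl carbon. O11-C8 breaks, and the ester link is gone. C14-C1 breaks, and the propyl chain is cut between its two methylene groups. C15-C14 rises to a double bond, and C1-O11 rises to a double bond. The count is three bonds that break and one that forms. The reacting atoms C8, O11, C1, C14, C15 and H15 form a ring of six at the transition state. Three molecules come out. Ethene, `[CH2:15]=[CH2:14]`, is built from C15 and C14. Formaldehyde, `[O:11]=[CH2:1]`, is built from C1 and O11. A further formaldehyde, `O=[CH2:8]`, is built from C8, which keeps its carbonyl oxygen and its own hydrogen and takes up H15. Two of the three products are one and the same compound, made from different parts of the ester.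

Now the second reaction. The reactant `[H]/N=[C:13]1\[CH2:3][N:9]=[C:12](C)[CH2:2]1` is a ring of five atoms, running C13, C3, N9, C12, C2 and back to C13. It holds two carbon-nitrogen double bonds. One lies inside the ring, between N9 and C12, and C12 also bears a methyl group. The other lies outside the ring, from C13 to an imine nitrogen that carries one hydrogen. C3 and C2 are methylene groups on either side of C13. C2-C12 breaks and C3-C13 breaks, and the ring falls into two pieces. C2-C13 rises to a double bond, and C3-N9 rises to a double bond. Two bonds break here, and no new bond forms. One product, `C[C-:12]=[N+:9]=[CH2:3]`, is the chain C3, N9, C12 with the methyl group still on C12; it is drawn with a positive charge on N9, a negative charge on C12 and a double bond from N9 to each neighbour. The other, `N=[C:13]=[CH2:2]`, is a ketenimine: C2, C13 and the imine nitrogen joined by two double bonds that share C13. Every hydrogen stays on the atom that bore it at the start.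

Side by side, the drawings show likeness and unlikeness. Each reactant is a single neutral molecule with eight bonds to hydrogen, and each product side shows two double bonds that the reactant side lacks. One reactant is an open ester chain with two oxygens, the other a ring with two nitrogens. One gives three neutral fragments, the other two fragments, one of them drawn with formal charges. Read off the two lists of changing bonds, one or more of the bonds that form or break in the first reaction end at a hydrogen atom, in the second reaction none does; both start from one molecule and end as more than one.

The level is ωB97M-V/def2-TZVP on geometries from B3LYP-D3(BJ)/def2-SVP in the gas phase throughout; each barrier is counted from the minimum at the reactant end of the path. A frequency calculation at B3LYP-D3(BJ)/def2-SVP gives the zero-point and thermal terms; the temperature is 298.15 K.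

The first reaction's barrier in kcal/mol: electronic energy 98.0; with zero-point energy 93.0; enthalpy 92.9; free energy (harmonic, 1 atm) 93.5; free energy (low modes after Grimme, 1 M) 93.2. From electronic energy to free energy, the second reaction's barrier in kcal/mol reads 98.8 (electronic energy), 93.3 (zero-point energy added), 94.6 (enthalpy), 91.4 (free energy, harmonic, 1 atm), 91.9 (free energy, low modes after Grimme, 1 M).

A move of the standard state from 1 atm to 1 M changes neither free-energy barrier: one species goes in and one saddle point comes out in each reaction. The low modes' treatment after Grimme moves the first reaction's barrier by about -0.4 and the second's by about +0.5 kcal/mol in the last step, apart from the standard state.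

Set the hydrogen-passing formate beside the ring that parts at two carbon-carbon bonds: zero-point energy shifts the first reaction's barrier by -5.0 and the second's by -5.5 kcal/mol: the two steps are about the same. Counting the bonds to hydrogen off the drawings gives eight in propyl formate and eight in the cyclic imine, and in the calculation above 2,500 cm-1 the first reaction has eight modes in the reactant and seven at the saddle point, the second eight and eight; in both the first count equals the number of bonds to hydrogen atoms. With C15-H15 among the bonds that break in the formate, the modes above 2,500 cm-1 move the first reaction's barrier by -3.9 and the second's by +0.8 kcal/mol: the first reaction's part is the lower by 4.7 kcal/mol; all other modes together move the first's by -1.1 and the second's by -6.3 kcal/mol. Against other pairs built like the formate and the ring, this pair's two zero-point steps are about the same; in 78 of 100 pairs of this kind the zero-point step is the lower where a hydrogen is among the atoms whose bonds form or break. Now the formate among its own kin: the first reaction's zero-point step, -5.0 kcal/mol, lies between the first and the last tenth of the 830 reactions from one molecule, where a hydrogen goes from carbon to carbon: median -3.7, first and last tenth -5.2 and -2.7 kcal/mol. The ring cleavage has kin of its own: among the 5,257 reactions from one molecule with no hydrogen among the atoms whose bonds form or break the zero-point step has a median of -1.9 and its first and last tenth at -3.3 and -0.8 kcal/mol: the second reaction's, -5.5 kcal/mol, lies below the first. Back to the question asked of the propyl formate fragmentation and the ring cleavage: the two barriers, within 1.0 kcal/mol of each other in electronic energy, lie 1.3 kcal/mol apart in free energy (low modes after Grimme, 1 M), the first reaction's the higher.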